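We have two bonds to make in `C[C:9]#[N+:7][CH2-:6].C[C:3](Oc1ccccc1)=[CH2:8]>>C[C:9]1=[N:7][CH2:6][C@:3](C)(Oc2ccccc2)[CH2:8]1`, C9-C8 and C6-C3, and the drawing marks none as broken. C8-C3 drops to a single bond, C9-N7 drops from a triple to a double bond, and a ring of five atoms closes through C9, N7, C6, C3 and C8. On the left N7 carries a formal positive charge and C6 a formal negative one; on the right both are neutral. C3 bears a methyl group and a phenoxy group, and C8 is a methylene end. As drawn, from left to right, this step is a 1,3-dipolar cycloaddition of a nitrile ylide to an alkene.

We work from one set of geometries: the saddle point and the minima on both sides are optimised at B3LYP-D3(BJ)/def2-SVP, in gas phase, and every other level on our board is a single point on those structures. How high is the barrier to this step, what does the reaction energy come to, and how far do the numbers differ from level to level? Let us take them one entry at a time.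

Read every energy as electronic energy at B3LYP-D3(BJ)/def2-SVP in the gas phase unless the sentence names something else, and every barrier as measured from the separated molecules. We begin with the geometry's own level, where the calculation gives a barrier of 7.3 kcal/mol above the separated molecules, in electronic energy at B3LYP-D3(BJ)/def2-SVP in the gas phase. Beside it on the board we write a reaction energy between the separate, relaxed molecules of the two sides, in electronic energy at B3LYP-D3(BJ)/def2-SVP in the gas phase that comes to -67.7 kcal/mol.

Now we change only the basis set, and the calculation returns a barrier of 6.0 kcal/mol above the separated molecules, in electronic energy at B3LYP-D3(BJ)/6-31G(d)//B3LYP-D3(BJ)/def2-SVP in the gas phase. The entry also carries a reaction energy between the separate, relaxed molecules of the two sides, in electronic energy at B3LYP-D3(BJ)/6-31G(d)//B3LYP-D3(BJ)/def2-SVP in the gas phase that comes to -71.4 kcal/mol. Set against B3LYP-D3(BJ)/def2-SVP, B3LYP-D3(BJ)/6-31G(d)//B3LYP-D3(BJ)/def2-SVP lowers the barrier, counted from the separated molecules, by 1.3 kcal/mol, both in electronic energy in the gas phase.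

A further basis set with the same functional brings a barrier of 9.9 kcal/mol above the separated molecules, in electronic energy at B3LYP-D3(BJ)/def2-TZVP//B3LYP-D3(BJ)/def2-SVP in the gas phase. Next to that we note a reaction energy between the separate, relaxed molecules of the two sides, in electronic energy at B3LYP-D3(BJ)/def2-TZVP//B3LYP-D3(BJ)/def2-SVP in the gas phase that comes to -62.8 kcal/mol. Set against B3LYP-D3(BJ)/def2-SVP, B3LYP-D3(BJ)/def2-TZVP//B3LYP-D3(BJ)/def2-SVP raises the barrier, counted from the separated molecules, by 2.6 kcal/mol, both in electronic energy in the gas phase.

Then a new functional enters, and here we read a barrier of 7.6 kcal/mol above the separated molecules, in electronic energy at M06-2X/6-31G(d)//B3LYP-D3(BJ)/def2-SVP in the gas phase. Its companion on the board is a reaction energy between the separate, relaxed molecules of the two sides, in electronic energy at M06-2X/6-31G(d)//B3LYP-D3(BJ)/def2-SVP in the gas phase that comes to -78.0 kcal/mol. Set against B3LYP-D3(BJ)/def2-SVP, M06-2X/6-31G(d)//B3LYP-D3(BJ)/def2-SVP moves the barrier, counted from the separated molecules, by 0.3 kcal/mol, which counts as about the same, both in electronic energy in the gas phase.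

The last entry brings a third functional, with a barrier of 11.0 kcal/mol above the separated molecules, in electronic energy at ωB97M-V/def2-TZVP//B3LYP-D3(BJ)/def2-SVP in the gas phase. We complete the entry with a reaction energy between the separate, relaxed molecules of the two sides, in electronic energy at ωB97M-V/def2-TZVP//B3LYP-D3(BJ)/def2-SVP in the gas phase that comes to -74.4 kcal/mol. Set against B3LYP-D3(BJ)/def2-SVP, ωB97M-V/def2-TZVP//B3LYP-D3(BJ)/def2-SVP raises the barrier, counted from the separated molecules, by 3.7 kcal/mol, both in electronic energy in the gas phase.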